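On seeing the structures, the forecaster thought of a thermal reaction that would be slow. The drawn reaction is `C[Si](C)(C)[N:3]=[N+:1]=[N-:7].Fc1ccccc1[C:6]#[CH:8]>>C[Si](C)(C)[n:3]1[n:1][n:7][c:6](-c2ccccc2F)[cH:8]1`. As drawn, from left to right, this step is a 1,3-dipolar cycloaddition of an azide to an alkyne. Partner A is `C[Si](C)(C)[N:3]=[N+:1]=[N-:7]`, which bears N1, N3 and N7, and partner B is `[CH:8]#[C:6]c1ccccc1F`, which bears C6 and C8. The three nitrogens form a chain, with N1 in the middle, N3 at the end that bears the trimethylsilyl group, and N7 at the free end. In the other molecule, C8 is the terminal alkyne carbon and C6 carries the ortho-fluorophenyl ring. Two bonds form, N3-C8 and N7-C6. The product holds a ring of five atoms.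

The forecaster reasoned that the alkyne would lack activation by a strong acceptor. It also reasoned that the aryl group would be only a modest conjugating substituent. The forecaster argued that the silyl group would do little to sharpen the azide electronically. A reaction of this kind should need heat. Bringing two molecules together should cost entropy, and that loss should put the free-energy barrier clearly above the electronic one. For the bond lengths, the forecaster reasoned that the aryl group would encumber C6 and make it richer in electrons, though the latter is probably mistaken, as any π donation from the ring goes mainly to C8. The forecaster mistook N7 for the more nucleophilic end, which in an azide is the substituted nitrogen, here N3. The bond from N3 to the unsubstituted C8 should be slightly the shorter of the two, and N7-C6 should stay somewhat longer. The forecaster judged both distances against typical forming carbon-nitrogen bonds. Finally, the forecaster expected the step to release a great deal of free energy on forming the ring, and it concluded that the transition state would be early.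

In the calculation, the path runs in one stage, and the saddle point has a single imaginary frequency of 461i cm-1. The optimised structure has N3-C8 measuring 2.06 Å at the transition state. The forecast of 2.15 Å for N3-C8 was 0.09 Å too long, which counts as a hit. On the side of the aryl ring, the same structure shows N7-C6 measuring 2.25 Å. The forecast of 2.30 Å for N7-C6 was 0.05 Å too long, which counts as a hit. The motion across the saddle point involves both new bonds: N3-C8 makes up 46% of the stretching of the two forming bonds in the imaginary mode, and N7-C6 makes up 54% of the stretching of the two forming bonds in the imaginary mode.

How far have the bonds come? By bond order is meant the Wiberg bond order in the IAO basis, by charge the IAO charge, at B3LYP-D3(BJ)/def2-SVP. The two new bonds appear as N3-C8 with a bond order of 0.35 at the transition state and N7-C6 with a bond order of 0.28. Beside them stand N3-N1 with a bond order of 1.47, N1-N7 with a bond order of 2.13 and C8-C6 with a bond order of 2.47. In terms of progress, N3-C8 stands at 27% of its change in bond order, and N7-C6 stands at 21% of its change in bond order. The two new bonds have a synchronicity of 0.87 at the transition state. On average the two forming bonds stand at 24% of their change in bond order at the transition state. The blind forecast that the transition state would be early holds: the transition state is early.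

Charge passes between the molecules as well: partner A has given up 0.05 e of charge at the transition state, and partner B has taken up 0.05 e of charge at the transition state. For the separated partners, the gap from the HOMO of partner A to the LUMO of partner B at B3LYP-D3(BJ)/def2-SVP, 5.8 eV, is smaller than the gap from the HOMO of partner B to the LUMO of partner A at B3LYP-D3(BJ)/def2-SVP, 6.6 eV.

The energies come next. Here the level is ωB97M-V/def2-TZVP//B3LYP-D3(BJ)/def2-SVP in the gas phase, energies are told in free energy (low modes after Grimme, 1 atm) and a barrier is measured from the separated molecules, save where something else is named. Reaching the saddle-point geometry costs each partner energy, and the electronic distortion energy of partner A at B3LYP-D3(BJ)/def2-SVP in the gas phase, 20.1 kcal/mol, is larger than that of partner B, 9.4 kcal/mol. Against this distortion stands an electronic interaction energy of -12.0 kcal/mol between the two distorted partners at the transition state at B3LYP-D3(BJ)/def2-SVP in the gas phase. The calculation assigns the saddle point a barrier of 17.4 kcal/mol in electronic energy above the separated molecules at B3LYP-D3(BJ)/def2-SVP in the gas phase. The step as a whole ends with a reaction energy that comes to -51.1 kcal/mol in free energy (low modes after Grimme, 1 atm) between the separate, relaxed molecules of the two sides at ωB97M-V/def2-TZVP//B3LYP-D3(BJ)/def2-SVP in the gas phase. The climb to the saddle point comes out as a barrier of 36.7 kcal/mol in free energy (low modes after Grimme, 1 atm) above the separated molecules at ωB97M-V/def2-TZVP//B3LYP-D3(BJ)/def2-SVP in the gas phase. The blind forecast of 28.0 kcal/mol for the barrier in free energy (low modes after Grimme, 1 atm) above the separated molecules at ωB97M-V/def2-TZVP//B3LYP-D3(BJ)/def2-SVP in the gas phase was 8.7 kcal/mol too low.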